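`[H]/[N:5]=[CH:7]/[C:8](N)(CC(C)C)[CH3:4]`

C8 carries four groups: an amino group, an isobutyl group, the methyl carbon C4 and the imine carbon C7. C7 bears one hydrogen and is double-bonded to N5, and N5 bears one hydrogen of its own. H4 is one of the three hydrogens on C4. The reaction as drawn is `[H]/[N:5]=[CH:7]/[C:8](N)(CC(C)C)[CH3:4]>>[NH2+:5]=[CH-:7].CC(C)C[C:8](N)=[CH2:4]`.

Which bonds must change to get there? N5-H4 forms, C4-H4 and C8-C7 break, and C8-C4 rises to a double bond. Two fragments leave. One is `[CH-:7]=[NH2+:5]`, built from C7 and N5, with two hydrogens on N5, a formal negative charge on C7 and a formal positive charge on N5. The other is `[CH2:4]=[C:8](N)CC(C)C`, which keeps the amino group and the isobutyl group on C8 and has C4 as its methylene end. One hydrogen changes its place and one carbon-carbon bond is cut in the same step.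

What should such a step cost, and how should it run? The forecaster reasoned that H4 would have to cross a short arc from C4 to N5. It argued that the orbitals could not align well on so short an arc. The forecaster thought that the one-carbon fragment would be hard to generate from a saturated framework. To the forecaster, both handicaps would push the barrier up. It judged the cleavage of C8-C7 to be the most endothermic part. It inferred that the transition state should sit late, with H4 essentially across and C8-C7 substantially elongated. The forecaster expected H4 to move first: C4-H4 would lose its bond character before N5-H4 had settled. It expected C8-C7 to lengthen decisively only once the transfer was largely done. The forecaster pictured a path in two stages, hydrogen transfer and then carbon-carbon scission.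

Where do the atoms stand near the start of the stretch in which the bonds change? What follows is electronic energy at B3LYP-D3(BJ)/def2-SVP in the gas phase wherever nothing else is named, with each barrier counted from the minimum at the reactant end of the path. Bond orders are Wiberg bond orders in the IAO basis. Three contacts are the ones to watch: N5-H4, C8-C7 and C4-H4. 4% into the stretch of the path in which the bonds change, the electronic energy at B3LYP-D3(BJ)/def2-SVP in the gas phase stands at 17.6 kcal/mol above the minimum at the reactant end of the path; N5-H4 is 2.02 Å long (bond order 0.04), C8-C7 is 1.76 Å long (0.87), C4-H4 is 1.10 Å long (0.92).

Where on this stretch does the saddle point lie? In the calculation, the transition state comes at 59% of the stretch of the path in which the bonds change. The blind forecast that the transition state would be late holds: judged by how far the bond changes have come, the transition state is late.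

How high is that saddle point? The step faces a 67.5 kcal/mol barrier in electronic energy above the minimum at the reactant end of the path at B3LYP-D3(BJ)/def2-SVP in the gas phase. Alongside it stands a 73.4 kcal/mol barrier in electronic energy above the minimum at the reactant end of the path at ωB97M-V/def2-TZVP//B3LYP-D3(BJ)/def2-SVP in the gas phase. The blind forecast of 62.0 kcal/mol for the barrier in electronic energy above the minimum at the reactant end of the path at B3LYP-D3(BJ)/def2-SVP in the gas phase lies 5.5 kcal/mol under the calculated value.

Do the bonds change together or one after the other? The midpoints of the three bond changes come next. C8-C7 reaches half of its change at 49% of the stretch of the path in which the bonds change. C4-H4 reaches half of its change at 57% of that stretch, and N5-H4 reaches half of its change at 57% of that stretch. The blind forecast that the hydrogen transfer would come before the cleavage of C8-C7 does not hold: C8-C7 reaches its midpoint first. At the transition state, C4-H4 and N5-H4 are about equally far along. Turning to the sequence at H4: the blind forecast that C4-H4 would change before N5-H4 along the path stays open: the calculation does not settle it. On the shape of the path, the forecast that the path would run in two stages does not hold: the path runs in one stage.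

What do the three contacts look like beyond the saddle point? 74% into the stretch of the path in which the bonds change, the electronic energy at B3LYP-D3(BJ)/def2-SVP in the gas phase stands at 62.6 kcal/mol above the minimum at the reactant end of the path; N5-H4 is 1.05 Å long (bond order 0.76), C8-C7 is 2.51 Å long (0.11), C4-H4 is 1.80 Å long (0.12). The point at 74% of that stretch is not the path's end: its energy stands 17.3 kcal/mol above the minimum at the product end of the path. The calculation gives a reaction energy of 45.3 kcal/mol in electronic energy between the minima at the two ends of the path at B3LYP-D3(BJ)/def2-SVP in the gas phase.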